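Let us get the step up on the board: `C[C:9]1=[C:7](C)[C@H:4](Oc2ccccc2)[C:8]1=O>>C[C:9](/[C:7](C)=[CH:4]/Oc1ccccc1)=[C:8]=O`. We read the left side first. The reactant is a four-membered ring of carbons with a carbonyl group in it. C8 is the carbonyl carbon. Its neighbour C4 carries the phenoxy group and one hydrogen, and C7 and C9, the two ends of the ring double bond, each carry a methyl group. On the right side the ring is gone. C8-C4 breaks, C8-C9 rises to a double bond, C7-C4 rises to a double bond, and C9-C7 drops to a single bond. The step drawn here, read from left to right, is an electrocyclic ring opening of a cyclobutenone to a vinylketene.

How high is the saddle point between these two ends? From which point on the path do we count it? What happens to the number when we keep the structures and change the method? And what happens when we change the medium?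

Let us fix our terms: energies are given in electronic energy at ωB97M-V/def2-TZVP//B3LYP-D3(BJ)/def2-SVP in the gas phase, unless something else is named, and a barrier is counted from the reactant at its lowest located minimum. With that, the saddle point of this step carries a barrier of 28.2 kcal/mol in electronic energy above the reactant at its lowest located minimum at ωB97M-V/def2-TZVP//B3LYP-D3(BJ)/def2-SVP in the gas phase.

Now the starting point. We have one molecule on the board, with no second partner to bring in or take away. What we do have is the minimum at the reactant end of the path, a starting point of its own. The calculation has a barrier of 28.2 kcal/mol in electronic energy above the minimum at the reactant end of the path at ωB97M-V/def2-TZVP//B3LYP-D3(BJ)/def2-SVP in the gas phase.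

Next, the level of theory. We leave every atom where the optimised structures put it and change only the method for the energy. Keeping the structures of the saddle point and of the minima on both sides as B3LYP-D3(BJ)/def2-SVP gave them, the barrier in electronic energy above the reactant at its lowest located minimum in the gas phase is 24.8 kcal/mol at B3LYP-D3(BJ)/def2-SVP, 23.6 kcal/mol at B3LYP-D3(BJ)/def2-TZVP, 27.3 kcal/mol at M06-2X/6-311+G(d,p) and 28.2 kcal/mol at ωB97M-V/def2-TZVP. Now we take the level of the geometries as our reference. Keeping the functional, going from B3LYP-D3(BJ)/def2-SVP to B3LYP-D3(BJ)/def2-TZVP//B3LYP-D3(BJ)/def2-SVP, in electronic energy in the gas phase, lowers the barrier, counted from the reactant at its lowest located minimum, by 1.2 kcal/mol. With another functional, going from B3LYP-D3(BJ)/def2-SVP to M06-2X/6-311+G(d,p)//B3LYP-D3(BJ)/def2-SVP, in electronic energy in the gas phase, raises the barrier, counted from the reactant at its lowest located minimum, by 2.5 kcal/mol.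

Last comes the medium, at the level of the geometries, with two continuum models for each of two solvents. For the first solvent, going from the gas phase to a conductor-like polarizable continuum model of acetonitrile at B3LYP-D3(BJ)/def2-SVP, in electronic energy, raises the barrier, counted from the reactant at its lowest located minimum, by 1.6 kcal/mol, and going from the gas phase to the SMD (solvation model based on density) continuum model of acetonitrile at B3LYP-D3(BJ)/def2-SVP, in electronic energy, raises the barrier, counted from the reactant at its lowest located minimum, by 2.1 kcal/mol. For the other solvent, going from the gas phase to a conductor-like polarizable continuum model of toluene at B3LYP-D3(BJ)/def2-SVP, in electronic energy, moves the barrier, counted from the reactant at its lowest located minimum, by 0.9 kcal/mol, which counts as about the same, and going from the gas phase to the SMD (solvation model based on density) continuum model of toluene at B3LYP-D3(BJ)/def2-SVP, in electronic energy, raises the barrier, counted from the reactant at its lowest located minimum, by 1.4 kcal/mol.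

That leaves the right side of the board. The path shows a reaction energy in electronic energy between the minima at the two ends of the path at B3LYP-D3(BJ)/def2-SVP in the gas phase that comes to 4.9 kcal/mol. The step has a reaction energy in electronic energy between the minima at the two ends of the path at ωB97M-V/def2-TZVP//B3LYP-D3(BJ)/def2-SVP in the gas phase that comes to 6.8 kcal/mol.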